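Start with what is drawn. The acid `[O:6]=[CH:5]O` has a carbon, C5, that carries one hydrogen, a hydroxyl group and a double bond to the oxygen O6. The other partner, `N=[C:7]=[O:4]`, has a central carbon, C7, that sits between a nitrogen bearing a hydrogen and the oxygen O4, with a double bond drawn to each. The product `N=[C:7]1[O:4][CH:5](O)[O:6]1` is a ring of four atoms in which two carbons and two oxygens alternate. The hydroxyl group stays on C5, and the nitrogen stays outside the ring, still drawn with a double bond to C7. Two bonds are new. C5-O4 forms. O6-C7 forms. C5-O6 drops to a single bond. C7-O4 drops to a single bond. The reacting atoms at the transition state make up that same ring of four.

What would one expect from the structures alone? The forecaster reasoned that C7 should be a strong electrophile between its two heteroatoms. It reasoned that O6 should be a usable nucleophile with the help of the neighbouring hydroxyl group. The forecaster judged the other pairing, O4 onto C5, to be the weaker one. It therefore expected O6-C7 to change before C5-O4, and it expected the second bond to start only once the other was close to complete. The forecaster pictured a path in two stages through a single transition state. The forecaster also reasoned that a small ring bought with two pi bonds should be a costly product, so it expected a late transition state. For the barrier it guessed a large value, as should go with an uncatalysed four-centre addition.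

Now along the path. For all that comes next, the level is B3LYP-D3(BJ)/def2-SVP in the gas phase and the energies are given in electronic energy, unless something else is named; a barrier is counted from the complex of the two partners, and the bond orders are of Wiberg's kind, in the IAO basis. The place to look is near the top of the climb, where the four ring atoms have come within reach of each other: at 51% of the stretch of the path in which the bonds change the electronic energy at B3LYP-D3(BJ)/def2-SVP in the gas phase is 52.4 kcal/mol above the complex of the two partners, with C5-O4 at 1.89 Å (bond order 0.33), O6-C7 at 1.71 Å (0.48). The calculation gives the top itself as a 52.5 kcal/mol barrier in electronic energy above the complex of the two partners at B3LYP-D3(BJ)/def2-SVP in the gas phase. Energies on the same geometries give a 49.9 kcal/mol barrier in electronic energy above the complex of the two partners at ωB97M-V/def2-TZVP//B3LYP-D3(BJ)/def2-SVP in the gas phase. On the height, the blind forecast of 36.0 kcal/mol for the barrier in electronic energy above the complex of the two partners at B3LYP-D3(BJ)/def2-SVP in the gas phase came out 16.5 kcal/mol too low.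

Where on the path does this top lie? On that question, the blind forecast that the transition state would be late does not hold: judged by how far the bond changes have come, the transition state is central.

Do the two new bonds change one by one? On the sequence, the forecast that O6-C7 would change before C5-O4 along the path has the numbers leaning for it: they put O6-C7 ahead, though not by enough on every measure for a firm call. On the form of the path, the forecast that the path would run in two stages does not hold: the path runs in one stage.

What is left is the product end, where the ring is to be judged by the two new carbon-oxygen contacts and by the energy that remains: at 94% of the stretch of the path in which the bonds change the electronic energy at B3LYP-D3(BJ)/def2-SVP in the gas phase is 35.3 kcal/mol above the complex of the two partners, with C5-O4 at 1.55 Å (bond order 0.79), O6-C7 at 1.41 Å (0.92).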